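`C[C:9]1(C)O[C:8](O)=[CH:6][C:1]1=[O:5]`

Student: How much does the barrier of this ring contraction move when the level of theory changes?

Tutor: Start with the ring of atoms in which the bonds change. At the saddle point the reacting atoms form a ring of four: C9, C8, C6 and C1. Now read the reactant, `C[C:9]1(C)O[C:8](O)=[CH:6][C:1]1=[O:5]`. It is a five-membered ring that holds one oxygen. C9 carries two methyl groups and sits between the ring oxygen and the carbonyl carbon C1. C8 carries a hydroxyl group and is drawn with a double bond to C6, and C6 is joined to C1.

The product is `C[C:9]1(C)O[C:8]1(O)[CH:6]=[C:1]=[O:5]`. Here C9-C8 forms, so a three-membered ring of C9, the oxygen and C8 closes. C9-C1 breaks, and the carbonyl carbon is set free from the dimethyl carbon. C8-C6 drops to a single bond, while C1-C6 rises to a double bond. What hangs on C8 at the end is a chain of C6, C1 and O5 with two double bonds in a row.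

The saddle point and the minima on both sides of it were optimised at B3LYP-D3(BJ)/def2-SVP in the gas phase, and every other level is a single point on those geometries. That leaves three questions. What does the dispersion term do to the barrier? What does a change of level do to it? And how high is the barrier at each level?

A word on convention comes ahead of any energy: what follows is electronic energy at B3LYP-D3(BJ)/def2-SVP in the gas phase wherever nothing else is named, with each barrier counted from the minimum at the reactant end of the path.

For the dispersion term the calculation finds that at B3LYP-D3(BJ)/def2-SVP, in electronic energy, the D3(BJ) dispersion term moves the barrier, counted from the minimum at the reactant end of the path, by 0.0 kcal/mol, which counts as about the same.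

As for the other level, going from B3LYP-D3(BJ)/def2-SVP to M06-2X/def2-TZVP//B3LYP-D3(BJ)/def2-SVP, in electronic energy in the gas phase, moves the barrier, counted from the minimum at the reactant end of the path, by 0.4 kcal/mol, which counts as about the same.

Now to the heights themselves, level by level: the barrier in electronic energy above the minimum at the reactant end of the path in the gas phase, always with the saddle point and the minima on both sides as optimised at B3LYP-D3(BJ)/def2-SVP, comes to 77.0 kcal/mol at B3LYP-D3(BJ)/def2-SVP, 77.0 kcal/mol at B3LYP/def2-SVP and 76.6 kcal/mol at M06-2X/def2-TZVP.

There remains the question of where the product end of the path lies. At the geometry's own level the calculation gives a reaction energy of 43.1 kcal/mol in electronic energy between the minima at the two ends of the path at B3LYP-D3(BJ)/def2-SVP in the gas phase.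

With the dispersion term left out, the single points yield a reaction energy of 42.3 kcal/mol in electronic energy between the minima at the two ends of the path at B3LYP/def2-SVP//B3LYP-D3(BJ)/def2-SVP in the gas phase.

The third level comes to a reaction energy of 38.5 kcal/mol in electronic energy between the minima at the two ends of the path at M06-2X/def2-TZVP//B3LYP-D3(BJ)/def2-SVP in the gas phase.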